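The bonds to make and break stand in this drawing: `C[N:7](C)CCNc1c2ccccc2nc(-c2ccccc2)c1.[CH3:3][Cl:1]>>C[N+:7]([CH3:3])(CCNc1c2ccccc2nc(c1)-c1ccccc1)C.[Cl-:1]`. N7 is the amine nitrogen with two methyl groups and a side chain, and it has to take C3. So N7-C3 forms and C3-Cl1 breaks. In the product N7 carries a formal positive charge and Cl1 stands alone as chloride. The other two nitrogens and the phenyl group keep their bonds. In kind, the step is a substitution of halide by a tertiary amine.

Three things are open for me. How high is the barrier of this one saddle point? In which kind of energy do I quote it? From which zero do I count it? I take these in turn.

For the energies I take the setting: gas-phase electronic energy, with barriers measured from the separated molecules, where nothing else is named. Structures and energies were computed with OrbMol v2, which is a neural network potential. The saddle point of this step lies at a barrier of 27.3 kcal/mol above the separate molecules, in electronic energy. The path started from a single starting conformer.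

That is the bare electronic number. Free energy is the next kind I can place. Treating low modes after Grimme means that each vibration's entropy lies between that of a harmonic oscillator and that of a free rotor, the softer vibrations closer to the rotor, while zero-point energy and enthalpy stay harmonic. Free energy (1 atm, 298 K, Grimme's treatment of low modes) instead of electronic energy lifts the barrier measured from the separated molecules by 13.0 kcal/mol. My free-energy figure for the same saddle point is a barrier of 40.3 kcal/mol above the separate molecules, in free energy.

Now the zero. I have two molecules here, and I can take them as separate molecules or as the one minimum they form together. I keep both zeros for the same saddle point. Counting from the complex of the two partners instead of the separated molecules puts 2.4 kcal/mol on the electronic barrier. For the second zero I write down a barrier of 29.7 kcal/mol above the complex of both partners, in electronic energy. The free-energy counterpart is a barrier of 33.4 kcal/mol above the two partners' complex, in free energy. The potential approximates ωB97M-V with def2-TZVPD.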